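`[cH:6]1cc2c([c:5](O[CH2:7]C)[c:3]1-[c:2]1[o:8]cc([c:1]1[CH2:4]OC)C)cccc2CC`
`c1(c(cc(F)cc1)F)[C@@H]1C[C@@](C[C@H]1C(N1C[CH2:15]C([c:16]2cc(C)[n:13][n:11]2-[c:12]2[c:10](Cl)ccc([cH:9]2)Cl)CC1)=O)(N(C)C)C`
`C1(=C(C)NC(=[C:21](C(=O)OC)C1[c:19]1[c:22](-[c:17]2[c:18](ccc[cH:20]2)OC(F)(F)F)[n:23]c2sccn12)C)C(OC)=O`

A: A naphthalene, a pair of fused six-membered rings, holds a furan, a five-membered ring with oxygen O8, through the single bond C3-C2: `[cH:6]1cc2c([c:5](O[CH2:7]C)[c:3]1-[c:2]1[o:8]cc([c:1]1[CH2:4]OC)C)cccc2CC`, compound P.
B: Energies and geometries are those of a neural network potential, OrbMol v2.
A: An ethyl group sits on the far ring of the naphthalene, and a methyl group sits on the furan.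
B: What flanks the bond between the rings?
A: Next to the axis of compound P, C6 bears a hydrogen, C5 bears an ether oxygen, O8 is bare and C1 bears a methylene carbon. The ether oxygen on C5 carries an ethyl group, and the methylene C4 carries a methoxy group.
B: The step, each time, is the passage of two linked aromatic rings through a common plane.
A: Which atoms meet on the way across?
B: Going through the plane brings C5 of compound P past O8 and C6 past C1. Where C5 of compound P passes O8, H7···O8 closes to 2.44 Å at the top.
A: And the ring planes?
B: The angle between the two ring planes of compound P is about 40° at the outset, 11° at the top and about 65° at the finish. A turn about C1-C4 of compound P comes with the motion.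
A: Now a pyrazole, a five-membered ring with the bonded nitrogens N11 and N13, whose N11 holds C12 of a chlorinated benzene ring: `c1(c(cc(F)cc1)F)[C@@H]1C[C@@](C[C@H]1C(N1C[CH2:15]C([c:16]2cc(C)[n:13][n:11]2-[c:12]2[c:10](Cl)ccc([cH:9]2)Cl)CC1)=O)(N(C)C)C`, compound Q.
B: The pyrazole carries a methyl group on the carbon bonded to N13. A piperidine, a six-membered ring with nitrogen, hangs from C16, and its nitrogen leads through an amide to a cyclopentane bearing a dimethylamino group and a difluorophenyl ring.
A: What stands at this axis?
B: Next to the axis of compound Q, C16 bears a branched alkyl carbon, N13 is bare, C10 bears a chlorine and C9 bears a hydrogen. Going through the plane brings C16 of compound Q past C9 and N13 past C10.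
A: And at the crossing itself?
B: On the edge where C16 of compound Q faces C9, the closest contact at the top is H15···H9 at 1.83 Å. The angle between the two ring planes of compound Q moves from about 85° through 2° at the top to about 85°.
A: Last, an imidazothiazole, a pair of fused five-membered rings containing sulfur and nitrogen, holds a benzene ring through C22-C17: `C1(=C(C)NC(=[C:21](C(=O)OC)C1[c:19]1[c:22](-[c:17]2[c:18](ccc[cH:20]2)OC(F)(F)F)[n:23]c2sccn12)C)C(OC)=O`, compound R.
B: A dihydropyridine, a six-membered ring containing C21, hangs from C19 and carries methyl ester groups and methyl groups.
A: What lies around the bond here?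
B: Next to the axis of compound R, C18 bears an ether oxygen, C20 bears a hydrogen, C19 bears a branched alkyl carbon and N23 is bare. That ether oxygen carries a trifluoromethyl group.
A: Which pairs of atoms go by each other?
B: Going through the plane brings C19 of compound R past C20 and N23 past C18. On the edge where C19 of compound R faces C20, the closest contact at the top is C21···H20 at 2.48 Å.
A: How do the rings sit along the way?
B: At the top the twist of one ring against the other of compound R comes to 0°; it is about 85° at the outset and about 65° at the finish.
A: The potential was trained to match ωB97M-V in def2-TZVPD.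
B: How do the barriers rank?
A: Barriers start from the first minimum, in gas-phase electronic energy.
B: The paths give a saddle point 4.6 kcal/mol above the start for compound P and a climb of 9.9 kcal/mol to the saddle point for compound R. The remaining path has a barrier of 15.2 kcal/mol for compound Q.
A: A single starting conformer stands behind each barrier.
B: The second minimum of compound P sits 3.0 kcal/mol above the first.
A: The barriers rise in the order compound P, compound R, compound Q.
B: The end of compound Q lies 1.4 kcal/mol above the start.
A: These are different molecules, so a gap in barrier need not come from the axis alone.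
B: The step of compound R ends 1.9 kcal/mol above its start.
A: Each molecule has one computed saddle point here, and more may exist.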